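`CC(=O)[C@@]1(C)C[C@:4]2(C)[N:5]=[N:3][C@H:9]1[N:8]=[N:2]2`

Two bonds have to break in this step, C4-N2 and N8-C9, and no new bond has to be made between atoms that were apart. Look at `CC(=O)[C@@]1(C)C[C@:4]2(C)[N:5]=[N:3][C@H:9]1[N:8]=[N:2]2` and you see why those two are the ones to name. It is a bicycle with C4 and C9 as bridgeheads. Three bridges run between them: the N3-N5 unit, the N2-N8 unit, and a two-carbon bridge with a methylene group and a carbon bearing a methyl and an acetyl group. What sits on C4? A methyl group, the methylene group, N5 and N2. And on C9? A hydrogen, the quaternary carbon, N3 and N8.

Now follow the electrons' bookkeeping. C4-N5 rises to a double bond, C9-N3 rises to a double bond, and N3-N5 drops to a single bond. N2-N8 rises to a triple bond, and that pair leaves as `N#N`. What stays behind is the six-membered ring of `CC(=O)[C@]1(C)C=NN=C(C)C1`.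

How high is the saddle point on this path, and how far does that number differ from one level to another? The saddle point and the minima on both sides were optimised at B3LYP-D3(BJ)/def2-SVP, and each other level is a single point on those geometries. The level is B3LYP-D3(BJ)/def2-SVP in the gas phase and the energies are given in electronic energy, unless something else is named; a barrier is counted from the reactant at its lowest located minimum.

Take the other levels one at a time. Stay with the same basis set and take the correction off the functional. Going from B3LYP-D3(BJ)/def2-SVP to B3LYP/def2-SVP//B3LYP-D3(BJ)/def2-SVP, in electronic energy in the gas phase, moves the barrier, counted from the reactant at its lowest located minimum, by 0.3 kcal/mol, which counts as about the same. Next, keep the functional and change the basis set: going from B3LYP-D3(BJ)/def2-SVP to B3LYP-D3(BJ)/def2-TZVP//B3LYP-D3(BJ)/def2-SVP, in electronic energy in the gas phase, lowers the barrier, counted from the reactant at its lowest located minimum, by 1.5 kcal/mol. Now go back to the original basis set and change the functional: going from B3LYP-D3(BJ)/def2-SVP to ωB97X-D/def2-SVP//B3LYP-D3(BJ)/def2-SVP, in electronic energy in the gas phase, raises the barrier, counted from the reactant at its lowest located minimum, by 4.3 kcal/mol.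

And the barriers themselves, in that same order? On the geometries optimised at B3LYP-D3(BJ)/def2-SVP, the saddle point's and those of the minima on both sides, the barrier in electronic energy above the reactant at its lowest located minimum in the gas phase comes to 9.8 kcal/mol at B3LYP-D3(BJ)/def2-SVP, 9.5 kcal/mol at B3LYP/def2-SVP, 8.3 kcal/mol at B3LYP-D3(BJ)/def2-TZVP and 14.1 kcal/mol at ωB97X-D/def2-SVP.

Now turn to the other end of the step, where you have the six-membered ring and the nitrogen molecule, each relaxed on its own. What does the reaction come to at each level? Start from a reaction energy in electronic energy between the separate, relaxed molecules of the two sides at B3LYP-D3(BJ)/def2-SVP in the gas phase that comes to -33.7 kcal/mol. Beside it stands a reaction energy in electronic energy between the separate, relaxed molecules of the two sides at B3LYP/def2-SVP//B3LYP-D3(BJ)/def2-SVP in the gas phase that comes to -39.0 kcal/mol. With the change of basis set you get a reaction energy in electronic energy between the separate, relaxed molecules of the two sides at B3LYP-D3(BJ)/def2-TZVP//B3LYP-D3(BJ)/def2-SVP in the gas phase that comes to -39.5 kcal/mol. The change of functional gives a reaction energy in electronic energy between the separate, relaxed molecules of the two sides at ωB97X-D/def2-SVP//B3LYP-D3(BJ)/def2-SVP in the gas phase that comes to -32.5 kcal/mol.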